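`C/[N+:5]([CH2-:3])=[CH:2]\C#N.CO[CH:4]=[CH2:7]>>CO[C@H:4]1[C@@H:2](C#N)[N:5](C)[CH2:3][CH2:7]1`

`C/[N+:5]([CH2-:3])=[CH:2]\C#N.C[CH:4]=[CH2:7]>>C[N:5]1[CH2:3][CH2:7][C@H:4](C)[C@@H:2]1C#N`

As drawn, from left to right, either reaction is a 1,3-dipolar cycloaddition of an azomethine ylide to an alkene.

The single change between the two structures is the group on C4 of the alkene: a methoxy group in the methoxy member, a methyl group in the methyl member. The ylide is the same molecule in both. In it, N5 carries a methyl group and the positive charge, C3 is a methylene carbon with the negative charge, and C2 is joined to N5 by a double bond and bears a cyano group. The alkene is methyl vinyl ether in the methoxy member and propene in the methyl member; in each, C4 is the substituted end of the double bond and C7 the plain methylene end. Two bonds form, C2-C4 and C3-C7. No bond breaks as drawn, and C4-C7 and C2-N5 each drop to a single bond. The changed group sits directly on C4, an atom that gains a bond. Each product is a saturated five-membered ring with one nitrogen, a pyrrolidine. Its ring runs N5, C2, C4, C7, C3 and back to N5, with the methyl group on N5, the cyano group on C2 and the changed group on C4.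

No lower barrier is named where the two lie within 1.0 kcal/mol; for either member a barrier is the height above the separated molecules; the geometries come from B3LYP-D3(BJ)/def2-SVP for both levels; all barriers here are electronic energies in the gas phase.

At M06-2X/def2-TZVP the calculation gives 5.5 kcal/mol for the methoxy member and 3.2 kcal/mol for the methyl member, a gap of 2.3 kcal/mol with the methyl member as the lower.

At ωB97M-V/def2-TZVP the barrier is 4.8 kcal/mol for the methoxy member and 3.1 kcal/mol for the methyl member; the gap is 1.7 kcal/mol, and the lower barrier is the methyl member's.

Going from M06-2X/def2-TZVP to ωB97M-V/def2-TZVP, the barrier of the methoxy member moves by -0.7 kcal/mol, that of the methyl member by -0.1 kcal/mol: the gap (the methyl member's barrier less the methoxy member's) goes from -2.3 kcal/mol to -1.7 kcal/mol and so moves by 0.6 kcal/mol.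

With 93 pairs of 110 reactions of this class counted, the median size of a barrier's move is 0.2 kcal/mol, that of a gap's move 0.2 kcal/mol; 0.4 kcal/mol or less is the move of eight gaps in ten; the order that is called at M06-2X/def2-TZVP, in 60 pairs, stands at ωB97M-V/def2-TZVP in 56, is turned round in none and is too close to call in 4; this pair is one of those counted.

As for a further pair of this class, the gap at ωB97M-V/def2-TZVP is estimated as the gap at M06-2X/def2-TZVP, plus or minus 0.4 kcal/mol in eight cases of ten; a barrier by itself moves by 0.2 kcal/mol in the median, no further than a gap (0.2 kcal/mol); the 0.4 kcal/mol comes from the spread of the gaps' moves and says nothing of the error of either level.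

With 0.6 kcal/mol, the move of this pair's gap lies beyond the allowance of 0.4 kcal/mol; the order of the two holds, with the methyl member the lower at M06-2X/def2-TZVP as at ωB97M-V/def2-TZVP.

How often such an estimate holds was counted on some computed cases of the class; for further cases it may hold less often.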